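Question: which bonds change in the reaction `[H]/N=[CH:1]/C.C=[C:4](C)[NH2:3]>>[H]/N=[C:1](/C)[C:4](=C)C.[NH3:3]`, and how is its barrier corrected? C1 in the imine `[H]/N=[CH:1]/C` bears a methyl group and the hydrogen H1, and a double bond joins it to a nitrogen that carries one hydrogen. C4 in the enamine `C=[C:4](C)[NH2:3]` bears a methyl group and the amino group, whose nitrogen is N3, and a double bond joins it to a terminal methylene carbon. A class here gathers steps in which the same bonds change; in this step a carbon-carbon bond forms, a hydrogen-nitrogen bond forms, a carbon-hydrogen bond breaks and a carbon-nitrogen bond breaks; its fellow members are steps that start from two molecules, from a public data set, recomputed here. Of a structure only the changing bonds, and which of them have an atom in common, decide on membership; 10 non-hydrogen atoms is the largest member's size. C1-H1 breaks in the imine and C4-N3 breaks in the enamine, one bond at each reacting carbon. Each of the two new bonds joins an atom of one molecule to an atom of the other: C4-C1 forms between the two carbons, and N3-H1 forms between the amino nitrogen and the hydrogen from C1. At the saddle point C1, C4, N3 and H1 make up a ring of four atoms. In the product `[H]/N=[C:1](/C)[C:4](=C)C`, C1 bears C4 in place of H1, and C4 bears C1 in place of the amino group. N3, now bearing the former H1, is the nitrogen of ammonia, `N`. In this class two molecules meet at the saddle point; its barriers here are measured from the separated molecules, at B3LYP-D3(BJ)/def2-SVP, gas phase, on that level's own geometries and harmonic frequencies. A barrier with zero-point energy is the electronic barrier plus the change in the energy that vibrations retain at absolute zero. This step's barrier goes from 75.4 kcal/mol in electronic energy to 74.4 kcal/mol with zero-point energy: by -1.0 kcal/mol. 130 of this class's steps give a median correction of -1.6 kcal/mol; their middle four fifths span -2.6 kcal/mol to -0.4 kcal/mol; the step told here lies inside that range. For a further step of the class: its electronic barrier less 1.6 kcal/mol, margin 1.2 kcal/mol: enough in at least four of five counted steps. 75.4 kcal/mol less 1.6 kcal/mol leaves 73.8 kcal/mol; computed: 74.4 kcal/mol; the gap, 0.6 kcal/mol, lies inside the margin.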